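Which groups sit on the reacting atoms? The reaction as drawn is `CC(=O)[N-:8]/[N+:2](C)=[N:9]/C.c1cc([C:1]#[CH:5])co1>>CC(=O)[N:8]1[N:2](C)[N:9](C)[CH:5]=[C:1]1c1ccoc1`. One partner is a chain of three nitrogens. N8 at one end carries an acetyl group and the formal negative charge. The central N2 carries a methyl group and the formal positive charge. N9 at the other end carries a methyl group and is double-bonded to N2. The other partner is a terminal alkyne: C5 bears the hydrogen, and C1 bears a furan ring, joined through a ring carbon that touches no oxygen.

Which ends meet? Both partners have two different ends, acetyl against methyl on the chain and furan against hydrogen on the alkyne. Two pairings can be drawn, and the labelled product shows one of them. There N8 is bonded to C1 and N9 to C5. So the end with the acetyl group meets the carbon with the furan ring, and the end with the methyl group meets the carbon with the hydrogen.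

What ring results? In the drawn product the three nitrogens and the two alkyne carbons make a five-membered ring, running N8, N2, N9, C5, C1 and back to N8.

Which bonds change? Two bonds form, N9-C5 and N8-C1, in the same step. N2 forms no new bond. N9-N2 drops to a single bond, and C5-C1 drops from a triple to a double bond. The furan ring and the acetyl group have no bond among those that change.

What becomes of the formal charges? The product carries none. Each ring nitrogen has three single bonds, and the one double bond of the new ring is C5-C1. C5 keeps its hydrogen, C1 keeps the furan ring, and N2 and N9 each keep a methyl group.

Energies are electronic, at B3LYP-D3(BJ)/def2-SVP; the barrier is counted from the complex of the two partners; each number in a solvent rests on single points at the gas-phase geometries and is set against the gas phase; 0.5 kcal/mol or less counts as about the same.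

The calculation finds a barrier of 17.8 kcal/mol in the gas phase.

In acetonitrile the conductor-like model raises the barrier by 0.6 kcal/mol and SMD raises it by 0.3 kcal/mol: the second counts as about the same as in the gas phase.

In toluene the conductor-like model raises the barrier by 0.4 kcal/mol and SMD lowers it by 0.2 kcal/mol: both count as about the same as in the gas phase.

Between the two solvents in the conductor-like model the barrier differs by 0.2 kcal/mol, which counts as about the same.

Charges are IAO charges.

The labelled atoms are the chain nitrogens N8, N2 and N9 and the alkyne carbons C1 and C5: N9-C5 and N8-C1 form, N9-N2 drops to a single bond, and C5-C1 drops to a double bond.

At the transition state the labelled atoms bear 0.26 e less charge, signs aside, than at the reactant end of the path.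

Of every 100 steps computed alike whose labelled atoms bear over 0.10 e less charge, signs aside, at the transition state, acetonitrile in the conductor-like model lowers the barrier in 31, leaves it about the same in 35 and raises it in 34: this step is one of the 34 with the higher barrier; in SMD acetonitrile leaves this step's barrier about the same.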